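`C[S@:7](=[O:1])[CH2:9][CH2:4]c1ccc(Br)cc1`

Which bonds have to be made and broken among H4, O1, C4, C9 and S7 in `C[S@:7](=[O:1])[CH2:9][CH2:4]c1ccc(Br)cc1>>C[S:7][OH:1].Brc1ccc([CH:4]=[CH2:9])cc1`?

As drawn, from left to right, this step is a sulfoxide syn elimination.

One new bond stands on the product side: H4-O1. Two bonds of the reactant are gone: H4-C4 and C9-S7. H4 passes from C4 to O1. C4-C9, a single bond on the left, rises to a double bond on the right, and S7-O1 drops from a double to a single bond.

What is the molecule on the left? It is a single sulfoxide. S7 is drawn as a stereocentre and carries a methyl group, O1 and C9.

What sits on the two carbons of its chain? C9 is a methylene group bonded to S7 and C4. C4 carries H4, one further hydrogen and a para-bromophenyl ring.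

What stands on the right? There are two molecules. One is methanesulfenic acid, in which S7 holds the methyl group and O1, and O1 holds the former H4. The other is para-bromostyrene, whose vinyl group is made up of C4 and C9: C4 bears the ring and one hydrogen, and C9 is the methylene end.

Both levels are run on one set of geometries, from B3LYP-D3(BJ)/def2-SVP; by reaction energy is meant the difference between the separate, relaxed molecules of the two sides; the energies are electronic, in the gas phase.

The reaction energy of this step is 10.9 kcal/mol at B3LYP-D3(BJ)/def2-SVP, 18.2 kcal/mol at ωB97M-V/def2-TZVP; that is a shift of +7.3 kcal/mol.

Within the class, over 87 counted steps, the median shift is +6.2 kcal/mol, with eight of ten between +4.6 kcal/mol and +7.3 kcal/mol; this step is among those counted and lies at the upper end of that span.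

Given a further step of the class, its reaction energy at B3LYP-D3(BJ)/def2-SVP plus 6.2 kcal/mol stands for the one at ωB97M-V/def2-TZVP, usually to within 1.6 kcal/mol, as far as that span reaches from the median; such a margin covers the move from one level to the other and says nothing of the error left at the second.

Applied to this step, the rule turns 10.9 kcal/mol into 17.1 kcal/mol (plus 6.2 kcal/mol); at ωB97M-V/def2-TZVP the calculation gives 18.2 kcal/mol, 1.1 kcal/mol away, inside the margin.

How often such an estimate holds was counted on some computed cases of the class; for further cases it may hold less often.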